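Looking at `FC(F)(c1ccc(CN2C/C(c3ccccc3S2(=O)=O)=C\[C@@:1]([O-:8])([NH2+:2]CCC)OCC(F)(F)F)cc1)F.[O:9]=[c:10]1cccc[nH:5]1>>FC(F)(CO[C@@:1]([OH:8])(/C=C1\CN(S(=O)(=O)c2c1cccc2)Cc1ccc(C(F)(F)F)cc1)[NH:2]CCC)F.[OH:9][c:10]1[n:5]cccc1`, the forecaster thought of the two charges side by side: an ammonium at N2 and an alkoxide at O8 on the one carbon C1, with the pyridone as the bridge between them.

My own reading of the drawing, for later: the substrate has a positive charge on N2 and a negative charge on O8. C1 also carries the trifluoroethoxy group and a vinyl arm that runs to the ring with the sulfonyl group. The benzyl group with its trifluoromethyl group sits on the ring nitrogen of that unit, and no drawn bond changes out there. In the pyridone, H5 sits on N5 and O9 is a carbonyl oxygen on C10. On the right of the arrow, the former H5 sits on O8 and the former H2 sits on O9. So N2-H2 and N5-H5 break, O8-H5 and H2-O9 form, and O9-C10 falls to a single bond.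

What happens here is a proton relay through 2-pyridone which converts a zwitterionic tetrahedral adduct into the neutral one.

Back to the forecast. The forecaster reasoned that charges on neighbouring atoms would be very costly, so the step should run strongly toward the neutral side. In the forecaster's view the alkoxide was the strongest base present, so H5 should move ahead of H2. It expected the N5-H5 bond to be clearly stretched at the saddle point. The forecaster reasoned that H2 would go over to O9 only once the ring had gained pyridonate character. It expected H2 to sit nearer N2 at that point, with the bond to O9 only partly made. The forecaster assumed that the reactants would need only a small reorganisation. It judged that the barrier would be mostly the cost of partly breaking N5-H5 before the charges collapse.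

Now the calculation. The origin of energies and coordinates is OrbMol v2, which is a neural network potential. Barriers start from the minimum on the reactant side, in gas-phase electronic energy, where nothing else is named; at the start of the path the molecules lie together as a single complex.

How high is the saddle point? This step has a 6.6 kcal/mol barrier. The blind forecast of 3.0 kcal/mol for the barrier proved 3.6 kcal/mol too low. The overall balance of the step is a reaction energy that comes to -1.9 kcal/mol from start to end of the path, the products staying together as one complex. At this level, and from complex to complex, the step runs less strongly toward the neutral side than the forecaster expected. A single initial conformer lies behind the barrier.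

Next, the bonds to hydrogen in the two outer pictures. The reactant side has N2-H2 of length 1.04 Å at the reactant end and N5-H5 at 1.04 Å in the path's first minimum. The product side has O8-H5 of length 0.99 Å at the product end of the path and H2-O9 at 0.99 Å at the product end of the path.

GFN2-xTB yielded the Wiberg bond orders.

What does the picture at the saddle point look like around the two carbon-oxygen bonds? The calculation finds O8-C1 with a bond order of 1.11 at the saddle and O9-C10 with a bond order of 1.35.

Then the atoms around the two protons, taken one bond at a time. The computed structure has O8-H5 at 1.14 Å at the saddle, together with O8-H5 with a bond order of 0.52. On the ammonium side it has an N2-H2 separation of 1.14 Å at the saddle, with N2-H2 with a bond order of 0.62.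

That leaves the two bonds at the pyridone, which are the ones the forecast put a length on. At the oxygen of the ring unit the saddle point shows H2-O9 with a bond order of 0.26 and H2-O9 at 1.40 Å at the saddle point. The forecast of 1.40 Å for H2-O9 turned out right to the printed digit. At the ring nitrogen the same structure shows N5-H5 with a bond order of 0.35 and N5-H5 at 1.36 Å at the saddle point. The forecast of 1.30 Å for N5-H5 ended up 0.06 Å too short. The potential imitates ωB97M-V in def2-TZVPD. One shift fitted to DFT on like steps lowered the energy of the saddle point by three tenths of a kcal/mol.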